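`COC[C:2](C)(C)[C:9](=O)[N:1]=[N+:3]=[N-:4]`

Reading the drawing from the left, the carbon C2 carries two methyl groups, a methoxymethyl arm and the carbonyl carbon C9, and C9 in turn carries the azide chain through N1: `COC[C:2](C)(C)[C:9](=O)[N:1]=[N+:3]=[N-:4]>>COC[C:2](C)(C)[N:1]=[C:9]=O.[N:3]#[N:4]`. As drawn, from left to right, this step is a Curtius rearrangement. The one molecule on the left, `COC[C:2](C)(C)[C:9](=O)[N:1]=[N+:3]=[N-:4]`, is an acyl azide, with a chain of three nitrogens, N1, N3 and N4, a formal plus charge on N3 and a formal minus charge on N4. C2 carries no hydrogen, and the methoxymethyl arm reaches C2 through its methylene carbon, with the ether oxygen one atom further out. Two molecules stand on the right. One is the isocyanate `COC[C:2](C)(C)[N:1]=[C:9]=O`, in which N1 sits between C2 and C9, and C9 has a double bond to N1 and a double bond to its oxygen. The other is molecular nitrogen, `[N:3]#[N:4]`, made of N3 and N4, with both formal charges gone. C2-C9 breaks, and C2 passes to N1, where C2-N1 is the new bond. N1-N3 breaks as well, and N3 and N4 leave as a pair. C9-N1, a single bond on the left, rises to a double bond. N3-N4, a double bond on the left, rises to a triple bond. Reaction energies are differences between the separate, relaxed molecules of the two sides; the two levels differ in how the energy is computed, not in the structures: the geometries are those of B3LYP-D3(BJ)/def2-SVP; the comparison is of electronic energies in the gas phase. The reaction energy of this step is -46.7 kcal/mol at B3LYP-D3(BJ)/def2-SVP, -56.1 kcal/mol at ωB97M-V/def2-TZVP: the reaction energy shifts by -9.4 kcal/mol. Within the class, over 224 counted steps, the median shift is -9.1 kcal/mol, with eight of ten between -9.6 kcal/mol and -8.6 kcal/mol; among those counted, this step lies inside that span. On a further step of the class, the estimate of the reaction energy at ωB97M-V/def2-TZVP is the value at B3LYP-D3(BJ)/def2-SVP less 9.1 kcal/mol, allowing 0.5 kcal/mol, that span's farthest reach from its median; it is the shift's spread that the margin measures: how near either level comes to the true value is another matter. Applied to this step, the rule turns -46.7 kcal/mol into -55.8 kcal/mol (less 9.1 kcal/mol), against -56.1 kcal/mol at ωB97M-V/def2-TZVP; the difference, 0.3 kcal/mol, is inside the margin.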